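Which groups sit on or next to the reacting atoms can be read from the drawn reaction, `C[NH:9][C:7](=[O:2])[C:3](=O)C(=O)O>>[O+:2]#[C-:7].C[NH:9][C:3](=O)C(=O)O`. N9 bears a methyl group and a hydrogen, and it is bonded to C7. C7 is an amide carbon: O2 is doubly bonded to it, and its third neighbour is C3. C3 is a ketone carbon that also bears a carboxylic acid group. The methyl group, the ketone oxygen and the acid group are carried through unchanged as drawn.

The products are `[C-:7]#[O+:2]`, which is carbon monoxide, and `C[NH:9][C:3](=O)C(=O)O`. To reach them, N9-C3 forms, while C3-C7 and N9-C7 break. C7 leaves with O2, so the nitrogen ends up on C3, and C3 becomes the new amide carbon. The carbon-oxygen link between C7 and O2 is drawn double in the reactant and triple in carbon monoxide.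

The forecaster reasoned that C3 would be a good electrophile for the lone pair of N9 because of its ketone oxygen and its acid group. That attack should let the nitrogen bridge between C7 and C3. Against this, the forecaster argued that pulling N9 off C7 would cost the amide stabilisation. It reasoned that the two flanking carbonyl groups would weaken C3-C7, and that C3-C7 would still be a full bond. The forecaster assumed that the triple-bond character of the departing fragment would develop only past the transition state. All of these terms were expected to enter the barrier.

On the sequence, the forecaster expected C3-C7 to stretch while N9 leaned toward C3. N9-C7 should stay largely intact until the nitrogen had made contact with C3, so C3-C7 was expected to change earlier than N9-C7. The forecaster pictured a bridged transition state with the nitrogen roughly midway, and it judged that transition state to be central. The forecaster expected two stages through one transition state. A first stage would lengthen C3-C7 and form the bridge, and a second stage would cleave N9-C7 and shorten the carbon-oxygen bond to the triple bond.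

The path itself can now be followed from the reactant end. For the energies that follow, the level is B3LYP-D3(BJ)/def2-SVP in the gas phase and the energies are given in electronic energy, unless something else is named; a barrier is counted from the minimum at the reactant end of the path. For the bonds, the bond orders are of Wiberg's kind, in the IAO basis and the charges are IAO charges.

Three atoms deserve attention throughout: N9, C3 and C7, with one new contact and two existing bonds among them. Looking at those atoms on the climb, at 25% of the stretch of the path in which the bonds change the electronic energy at B3LYP-D3(BJ)/def2-SVP in the gas phase is 22.6 kcal/mol above the minimum at the reactant end of the path, with N9-C3 at 2.32 Å (bond order 0.09), C3-C7 at 1.53 Å (0.89), N9-C7 at 1.41 Å (1.03).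

Where along this stretch does the saddle point lie? In the calculation, the transition state comes at 70% of the stretch of the path in which the bonds change. That saddle point defines a barrier in electronic energy above the minimum at the reactant end of the path at B3LYP-D3(BJ)/def2-SVP in the gas phase that comes to 57.8 kcal/mol. Beside it stands a barrier in electronic energy above the minimum at the reactant end of the path at ωB97M-V/def2-TZVP//B3LYP-D3(BJ)/def2-SVP in the gas phase that comes to 56.6 kcal/mol. On the height of the saddle, the blind forecast of 47.0 kcal/mol for the barrier in electronic energy above the minimum at the reactant end of the path at B3LYP-D3(BJ)/def2-SVP in the gas phase came out 10.8 kcal/mol too low. The blind forecast that the transition state would be central holds: judged by how far the bond changes have come, the transition state is central.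

Do the three bonds change together or one after the other? The midpoints of the three changes are the marks to compare. N9-C3 reaches half of its change at 65% of the stretch of the path in which the bonds change; C3-C7 reaches half of its change at 78% of that stretch; N9-C7 reaches half of its change at 67% of that stretch. The saddle point itself offers a second view of the same bonds. At the transition state, C3-C7 is less advanced than N9-C3, and at the transition state, C3-C7 is less advanced than N9-C7. Concerning the sequence, the blind forecast that C3-C7 would change before N9-C7 along the path has the numbers leaning against it: they put N9-C7 ahead, though not by enough on every measure for a firm call. The forecast that the path would run in two stages does not hold: along the path the bonds change in one stage.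

How do the three atoms stand on the product side of the saddle? There, at 75% of the stretch of the path in which the bonds change the electronic energy at B3LYP-D3(BJ)/def2-SVP in the gas phase is 55.8 kcal/mol above the minimum at the reactant end of the path, with N9-C3 at 1.54 Å (bond order 0.79), C3-C7 at 1.74 Å (0.54), N9-C7 at 1.86 Å (0.46). The next thing to look at is what contact C7 keeps with its two neighbours. Then at 98% of that stretch the energy is 11.9 kcal/mol, with N9-C3 at 1.37 Å (bond order 1.17), C3-C7 at 2.31 Å (0.06), N9-C7 at 2.41 Å (0.09). At 98% of that stretch the path is not yet at its end: the energy there lies 12.5 kcal/mol above the minimum at the product end of the path. The step as a whole has a reaction energy of -0.6 kcal/mol in electronic energy between the minima at the two ends of the path at B3LYP-D3(BJ)/def2-SVP in the gas phase.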